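Groups first. The diazo compound `CC(=O)[CH:6]=[N+:1]=[N-:7]` has an acetyl group and one hydrogen on C6, and its chain runs from C6 through N1 to N7. The alkene `COC[C:3](C)=[CH2:5]` has a methyl group and a methoxymethyl group on C3, while C5 is its methylene end, with two hydrogens. The product side is one molecule, `COC[C@@:3]1(C)[N:7]=[N:1][C@@H:6](C(C)=O)[CH2:5]1`.

The step drawn here, read from left to right, is a 1,3-dipolar cycloaddition of a diazo compound to an alkene.

Two bonds form. C6-C5 joins the acetyl-bearing carbon of the diazo compound to the methylene end of the alkene, and N7-C3 joins the end nitrogen to the carbon with the two groups. C5-C3 drops to a single bond. C6-N1 drops to a single bond. The formal charges drawn on the reactant, plus on N1 and minus on N7, are absent from the product. That product is a five-membered ring of three carbons and two nitrogens. In it, C3 holds the methyl group, the methoxymethyl group, N7 and C5, and C6 holds the acetyl group, one hydrogen, N1 and C5. Both C3 and C6 are drawn with a defined configuration.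

All energies are electronic energies in the gas phase; reaction energies are differences between the separate, relaxed molecules of the two sides; the geometries come from B3LYP-D3(BJ)/def2-SVP and stay the same at both levels. At B3LYP-D3(BJ)/def2-SVP this step's reaction energy is -31.6 kcal/mol; at B3LYP-D3(BJ)/def2-TZVP it is -24.7 kcal/mol; the shift is +6.9 kcal/mol. For this class (719 counted steps), shifts run from +3.8 kcal/mol to +6.3 kcal/mol in eight cases of ten, with a median of +4.7 kcal/mol; this step, one of those counted, lies over that span. For a further step in this class, its reaction energy at B3LYP-D3(BJ)/def2-SVP plus 4.7 kcal/mol stands for the one at B3LYP-D3(BJ)/def2-TZVP, with a margin of 1.6 kcal/mol, as far as that span reaches from the median; it is the shift's spread that the margin measures: how near either level comes to the true value is another matter. This step by the rule: -31.6 kcal/mol plus 4.7 kcal/mol comes to -26.9 kcal/mol, where B3LYP-D3(BJ)/def2-TZVP gives -24.7 kcal/mol; the two values lie 2.2 kcal/mol apart, outside the margin. With the geometries unchanged, a better level, ωB97M-V/def2-TZVP, gives this step a reaction energy of -37.1 kcal/mol.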